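Which atoms of this nitrile oxide and this imine join up, and what does each of them carry?

Begin with the groups on the reacting atoms, which can be read off the reaction as drawn: `FC(F)(F)[C:2]#[N+:9][O-:1].C/[CH:8]=[N:7]/c1ccc(Cl)cc1>>C[C@@H:8]1[O:1][N:9]=[C:2](C(F)(F)F)[N:7]1c1ccc(Cl)cc1`. The step drawn here, read from left to right, is a 1,3-dipolar cycloaddition of a nitrile oxide to an imine.

In the nitrile oxide, `[O-:1][N+:9]#[C:2]C(F)(F)F`, the reacting atoms form a chain: C2, N9 and O1. C2 bears the trifluoromethyl group and is joined to N9 by a triple bond. N9 has a formal positive charge, and O1, at the end of the chain, has a formal negative charge. In the imine, `C/[CH:8]=[N:7]/c1ccc(Cl)cc1`, C8 and N7 are joined by a double bond. C8 bears a methyl group and one hydrogen. N7 bears a phenyl ring with a chlorine atom para to the nitrogen. No bond of the trifluoromethyl group, the methyl group or the chlorophenyl ring changes.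

Now pair the ends. The chain ends in C2 and O1, and the double bond of the imine ends in N7 and C8. As drawn, C2 meets N7 and O1 meets C8, and two bonds form: C2-N7 and O1-C8. In the same step, C2-N9 drops to a double bond and N7-C8 drops to a single bond. At the saddle point of this step, C2, N7, C8, O1 and N9 form a ring of five atoms.

The product, `C[C@@H:8]1[O:1][N:9]=[C:2](C(F)(F)F)[N:7]1c1ccc(Cl)cc1`, has a new ring and no formal charges. C8 is now a stereocentre, drawn in one configuration.

Both barriers are electronic energies in the gas phase, counted from the separated molecules, on geometries from B3LYP-D3(BJ)/def2-SVP. This step's barrier reads 2.4 kcal/mol at B3LYP-D3(BJ)/def2-SVP and 6.6 kcal/mol at B3LYP-D3(BJ)/def2-TZVP, a move by +4.2 kcal/mol. Of its class 57 steps are computed alike: for them that move has a median of +3.1 kcal/mol, and eight of ten lie between +2.1 kcal/mol and +4.2 kcal/mol: this step lies at the upper edge of that span. In eight of ten or more of these steps the class's median, added to the barrier at B3LYP-D3(BJ)/def2-SVP, gave the barrier at B3LYP-D3(BJ)/def2-TZVP to within 1.1 kcal/mol: on a next step of the class computed alike allow for that much. For this step too the sum came within the allowance: 5.5 kcal/mol, 1.1 kcal/mol from its barrier at B3LYP-D3(BJ)/def2-TZVP; with nothing added the two barriers lie 4.2 kcal/mol apart; this step is itself among the 57 steps counted.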